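How does this bicyclic molecule come apart, atom by atom, when it gives up carbon dioxide?

Begin with the groups at the reacting atoms, as the drawing has them: `CC(=O)OC[C@H]1[C@H](C)[C@H:9]2[C:5](=O)[O:8][C@@H:6]1[CH:1]=[CH:2]2>>O=[C:5]=[O:8].CC(=O)OC[C@H]1[C@H](C)[CH:9]=[CH:2][CH:1]=[CH:6]1`.

As drawn, from left to right, this step is a retro-Diels-Alder loss of carbon dioxide from the bicyclic adduct of a 2-pyrone and an alkene.

The single molecule on the left, `CC(=O)OC[C@H]1[C@H](C)[C@@H:9]2[CH:2]=[CH:1][C@H:6]1[O:8][C:5]2=O`, has two bridgehead carbons, C9 and C6, each carrying one hydrogen. Three bridges of two atoms link them: C5 with O8, C1 with C2, and a pair of unlabelled carbons. C9 is bonded to C5, to C2 and to the unlabelled carbon that bears the methyl group. C6 is bonded to O8, to C1 and to the unlabelled carbon that bears the acetoxymethyl group. C5 is the carbonyl carbon of a cyclic ester: it holds a double bond to its own oxygen and a single bond to O8. C1 and C2 are joined by a carbon-carbon double bond.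

On the right stand two molecules. One is carbon dioxide, `O=[C:5]=[O:8]`, made of C5, O8 and the carbonyl oxygen. The other, `CC(=O)OC[C@@H]1C=CC=C[C@H]1C`, is a ring of six carbons with two double bonds.

Two bonds break, C9-C5 and C6-O8, and these are the bonds that tie the bridge of C5 and O8 to the rest of the molecule. No new bond joins two atoms that were apart on the left. O8-C5 rises to a double bond. C9-C2 rises to a double bond, C1-C6 rises to a double bond, and C2-C1 drops to a single bond.

One set of geometries, optimised at B3LYP-D3(BJ)/def2-SVP, serves both levels; the energies are electronic, in the gas phase; reaction energies are differences between the separate, relaxed molecules of the two sides.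

This step's reaction energy is -0.3 kcal/mol at B3LYP-D3(BJ)/def2-SVP and -8.7 kcal/mol at B3LYP-D3(BJ)/def2-TZVP; that is a shift of -8.4 kcal/mol.

In this class, with 384 steps counted, shifts run from -7.5 kcal/mol to -6.2 kcal/mol in eight cases of ten, with a median of -6.7 kcal/mol; among those counted, this step lies under that span.

For a further step in this class, the estimate of the reaction energy at B3LYP-D3(BJ)/def2-TZVP is the value at B3LYP-D3(BJ)/def2-SVP less 6.7 kcal/mol, usually to within 0.8 kcal/mol (how far the span above reaches from its median); the margin is on the shift between the two levels alone, not on how accurate either level is.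

Worked on this step, -0.3 kcal/mol less 6.7 kcal/mol makes -7.0 kcal/mol; at B3LYP-D3(BJ)/def2-TZVP the calculation gives -8.7 kcal/mol; 1.7 kcal/mol apart, outside the margin.

How often such an estimate holds was counted on some computed cases of the class; for further cases it may hold less often.

On the same geometries the more reliable ωB97M-V/def2-TZVP gives this step a reaction energy of -0.4 kcal/mol.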